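`COC(=O)[CH:7]=[N+:4]=[N-:6].C[C:5]#[CH:1]>>COC(=O)[C@H:7]1[N:4]=[N:6][C:5](C)=[CH:1]1`

`C[Si](C)(C)[CH:7]=[N+:4]=[N-:6].C[C:5]#[CH:1]>>C[Si](C)(C)[C@@H:7]1[N:4]=[N:6][C:5](C)=[CH:1]1`

The two reactions drawn here belong to one class: read from left to right, each is a 1,3-dipolar cycloaddition of a diazo compound to an alkyne.

One group separates the two structures: the methoxycarbonyl member bears a methoxycarbonyl group on C7, and the trimethylsilyl member bears a trimethylsilyl group on that atom. In each, C7 also carries one hydrogen and is joined to N4, which is joined in turn to the terminal N6; as drawn, N4 has a positive formal charge and N6 a negative one. The partner in both members is propyne, whose terminal C1 carries a hydrogen and whose C5 carries the methyl group, with C1-C5 as the triple bond. In both members, two bonds form in the same step: C7-C1 forms at one end of the diazo unit and N6-C5 forms at the other. No bond is drawn as breaking. C7-N4 drops to a single bond, C1-C5 drops to a double bond, and N4-N6 is drawn double on both sides. The changed group stands directly on a reacting atom: C7 gains the new bond to C1. Each product is a neutral ring of five atoms, running C7, N4, N6, C5, C1, in which C7 is the one saturated ring atom, holding its hydrogen and the methoxycarbonyl or trimethylsilyl group, while C5 keeps the methyl group.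

Two barriers that lie 1.0 kcal/mol or less apart count as too close to call; the two barriers have the same kind of zero: the separated molecules; one set of geometries, from B3LYP-D3(BJ)/def2-SVP, serves both levels; the numbers compared are electronic energies in the gas phase.

At M06-2X/def2-TZVP, the methoxycarbonyl member has a barrier of 22.0 kcal/mol and the trimethylsilyl member one of 20.5 kcal/mol; between the two lies a gap of 1.5 kcal/mol, the trimethylsilyl member being the lower.

The methoxycarbonyl member comes to a barrier of 20.2 kcal/mol at ωB97M-V/def2-TZVP, the trimethylsilyl member to one of 18.8 kcal/mol, a gap of 1.4 kcal/mol with the trimethylsilyl member as the lower.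

From M06-2X/def2-TZVP to ωB97M-V/def2-TZVP the methoxycarbonyl member's barrier moves by -1.8 kcal/mol and the trimethylsilyl member's by -1.7 kcal/mol; the trimethylsilyl member's barrier less the methoxycarbonyl member's makes a gap of -1.5 kcal/mol before the change and of -1.4 kcal/mol after, a move of 0.1 kcal/mol.

Across 412 counted pairs of 386 reactions in this class, 1.7 kcal/mol is the median size of a barrier's move and 0.2 kcal/mol that of a gap's; eight of ten gaps move by 0.5 kcal/mol or less; 314 of the pairs have a gap that is called at M06-2X/def2-TZVP: at ωB97M-V/def2-TZVP the order is kept in 297 of these, turned round in none and too close to call in 17; this pair is one of those counted.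

As for a further pair of this class, the gap at ωB97M-V/def2-TZVP is estimated as the gap at M06-2X/def2-TZVP, plus or minus 0.5 kcal/mol in eight cases of ten; the barriers themselves move at least twice as far: 1.7 kcal/mol in the median against 0.2 kcal/mol; none of these numbers says how accurate either level is.

Worked on this pair: a move of 0.1 kcal/mol, within the allowance of 0.5 kcal/mol; the trimethylsilyl member has the lower barrier at M06-2X/def2-TZVP and at ωB97M-V/def2-TZVP alike: the order holds.

How often such an estimate holds was counted on some computed cases of the class; for further cases it may hold less often.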